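`C[Si](C)(C)O[C:10](=[CH:11]/[CH:5]=[CH2:7])/[CH:6]=[CH:8]\[CH3:1]`

A trimethylsilyloxy group sits on C10, the middle carbon of an unbranched chain of seven carbons; one end of this chain is the methyl carbon C1, which bears H1, and the other is the methylene end C7: `C[Si](C)(C)O[C:10](=[CH:11]/[CH:5]=[CH2:7])/[CH:6]=[CH:8]\[CH3:1]>>C[Si](C)(C)O[C:10](/[CH:11]=[CH:5]\[CH3:7])=[CH:6]/[CH:8]=[CH2:1]`.

The step drawn here, read from left to right, is a [1,7]-sigmatropic hydrogen shift.

Read along the chain, the carbons of the reactant run C1, C8, C6, C10, C11, C5, C7. Double bonds join C6 to C8, C10 to C11 and C5 to C7, and the single bonds C6-C10 and C11-C5 stand between them, which makes the carbon skeleton a conjugated triene with a methyl group on C8. C10 bears no hydrogen: its three neighbours are the oxygen, C6 and C11. C5, C6, C8 and C11 bear one hydrogen each. Across the double bond between C6 and C8, the atoms C1 and C10 stand cis; across the double bond between C10 and C11, the atoms C5 and C6 stand cis. The silicon carries three methyl groups and is joined to the chain through the oxygen, and the bonds of that group stay as drawn.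

The H1-C1 bond breaks and the H1-C7 bond forms. In the same step, C1-C8 rises to a double bond, C8-C6 drops to a single bond, C6-C10 rises to a double bond, C10-C11 drops to a single bond, C11-C5 rises to a double bond, and C5-C7 drops to a single bond. In the product, C7 is the methyl carbon and bears the former H1, C1 is the methylene end, and C10 keeps the trimethylsilyloxy group in a double bond to C6.

Both barriers count from the reactant at its lowest located minimum, at B3LYP-D3(BJ)/def2-SVP in the gas phase, with geometries and harmonic frequencies of that level; in this class one molecule passes through the saddle point. Vibrations keep half a quantum each even at absolute zero: the zero-point energy; its change on the way to the saddle point goes into the barrier. 22.3 kcal/mol in electronic energy, 19.8 kcal/mol with zero-point energy: a correction of -2.5 kcal/mol. In the 333 reactions counted for this class the median correction is -2.6 kcal/mol, four in five from -3.0 kcal/mol to -2.2 kcal/mol. What to try on a further reaction of the class: take off 2.6 kcal/mol, allow a margin of 0.4 kcal/mol; at least four cases in five stayed inside that. Here: 22.3 kcal/mol less 2.6 kcal/mol leaves 19.7 kcal/mol, against 19.8 kcal/mol computed: 0.1 kcal/mol apart, inside the margin.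

How often such an estimate holds was counted on some computed cases of the class; for further cases it may hold less often.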